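`C=C[N:4]=[N+:1]=[N-:5].C[C:8]#[C:6]c1ccco1`

Both reactions join an azide to the same internal alkyne, with a furan ring on C6 and a methyl group on C8. The vinyl member is drawn as `C=C[N:4]=[N+:1]=[N-:5].C[C:8]#[C:6]c1ccco1>>C=C[n:4]1[n:1][n:5][c:8](C)[c:6]1-c1ccco1`, and the allyl member as `C=CC[N:4]=[N+:1]=[N-:5].C[C:8]#[C:6]c1ccco1>>C=CC[n:4]1[n:1][n:5][c:8](C)[c:6]1-c1ccco1`. In each, two bonds form, N4-C6 and N5-C8. The one change is the group on N4, an atom that gains a bond in the step. In the vinyl member, a carbon of the double bond is attached directly to N4. In the allyl member, a saturated carbon stands between N4 and the double bond.

The forecaster reasoned that the saturated carbon would insulate the allyl double bond from the azide. It expected the vinyl group to conjugate with the azide and to pull down the azide's unoccupied orbital. The forecaster judged that the furan ring and the methyl group would feed the alkyne, and that donation from the alkyne into the azide would be the main frontier interaction. It reasoned that a lower acceptor orbital would strengthen that interaction. The forecaster concluded that the vinyl member would have the lower barrier, and it put a figure on the gap.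

Unless something else is named, an energy here is an electronic energy at ωB97M-V/def2-TZVP on geometries from B3LYP-D3(BJ)/def2-SVP in the gas phase and a barrier is counted from the separated molecules. The blind forecast that the vinyl member would have the lower barrier does not hold: the barrier in electronic energy above the separated molecules at ωB97M-V/def2-TZVP//B3LYP-D3(BJ)/def2-SVP in the gas phase for the vinyl member, 21.1 kcal/mol, is higher than that for the allyl member, 19.6 kcal/mol. As for the margin between the members, the blind forecast of 1.5 kcal/mol for the gap by which the vinyl member would lie below the other, both barriers taken in electronic energy above the separated molecules at ωB97M-V/def2-TZVP//B3LYP-D3(BJ)/def2-SVP in the gas phase, came out 3.0 kcal/mol too large. Set side by side, the barrier in electronic energy above the separated molecules at ωB97M-V/def2-TZVP//B3LYP-D3(BJ)/def2-SVP in the gas phase of the allyl member lies 1.5 kcal/mol below that of the vinyl member.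

For the transition states, bond orders are Wiberg bond orders in the IAO basis, at B3LYP-D3(BJ)/def2-SVP. The group that was changed sits on N4, and the bonds to ask about are N4-C6 and its partner N5-C8. In the calculation, N5-C8 and N4-C6 are about equally far along at the transition state of the vinyl member, and at the transition state of the allyl member, N5-C8 and N4-C6 are about equally far along. On the position along the path, the transition state is early in both members. Across the measures of bond change, the two members are about the same in the mean share of their change in bond order that the two forming bonds have made, the share of its change in bond order that N4-C6 has made, the share of its change in bond order that N5-C8 has made and the synchronicity, all at the transition state.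

At the far end of the step, the reaction energy in electronic energy between the separate, relaxed molecules of the two sides at ωB97M-V/def2-TZVP//B3LYP-D3(BJ)/def2-SVP in the gas phase for the vinyl member, -70.0 kcal/mol, is higher than that for the allyl member, -74.5 kcal/mol. The geometries' own level offers one further reading of the barriers. There the vinyl member has a 14.4 kcal/mol barrier in electronic energy above the separated molecules at B3LYP-D3(BJ)/def2-SVP in the gas phase for the vinyl member. The allyl member shows a 13.4 kcal/mol barrier in electronic energy above the separated molecules at B3LYP-D3(BJ)/def2-SVP in the gas phase for the allyl member.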